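`[H]/[N:1]=[CH:6]/[O:8][C:9](=O)[NH2:5]`

Student: How much does the barrier of this step move when the level of theory changes?

Tutor: Start with the ring in which the bonds change. At the saddle point the reacting atoms form a ring of six: N1, C6, O8, C9, N5 and H5. You can trace it in the labelled reactant `[H]/[N:1]=[CH:6]/[O:8][C:9](=O)[NH2:5]`. N1 is doubly bonded to C6, C6 carries O8, O8 is bonded to the carbonyl carbon C9, and C9 carries the amino nitrogen N5 with its hydrogen H5. The whole reaction is `[H]/[N:1]=[CH:6]/[O:8][C:9](=O)[NH2:5]>>O=[C:9]=[NH:5].[NH2:1][CH:6]=[O:8]`.

Now read off what has to happen. N5-H5 breaks and N1-H5 forms, so the hydrogen passes from one nitrogen to the other. C9-O8 breaks, and that splits the molecule into two products, `[NH:5]=[C:9]=O` and `[NH2:1][CH:6]=[O:8]`. Around these changes, N5-C9 rises to a double bond, O8-C6 rises to a double bond, and C6-N1 drops to a single bond.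

The structures tell us which bonds change, and they are silent on the energy. How high is the climb to the saddle point? How does that height answer to a change of level? Where does the far end of the path lie against the near end?

We need a convention before any number: the level is B3LYP-D3(BJ)/def2-SVP in the gas phase and the energies are given in electronic energy, unless something else is named; a barrier is counted from the minimum at the reactant end of the path. The saddle point and the minima on both sides were optimised there, and every other level is a single point on those geometries.

For the step itself the calculation gives a reaction energy of -0.2 kcal/mol in electronic energy between the minima at the two ends of the path at B3LYP-D3(BJ)/def2-SVP in the gas phase.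

Next, take away the dispersion correction and keep the functional and basis set. What does that term do to the climb? The calculation finds that at B3LYP-D3(BJ)/def2-SVP, in electronic energy, the D3(BJ) dispersion term moves the barrier, counted from the minimum at the reactant end of the path, by 0.0 kcal/mol, which counts as about the same.

Then change both functional and basis set. Here going from B3LYP-D3(BJ)/def2-SVP to ωB97M-V/def2-TZVP//B3LYP-D3(BJ)/def2-SVP, in electronic energy in the gas phase, raises the barrier, counted from the minimum at the reactant end of the path, by 2.4 kcal/mol. The step's energy balance there comes out as a reaction energy of -0.9 kcal/mol in electronic energy between the minima at the two ends of the path at ωB97M-V/def2-TZVP//B3LYP-D3(BJ)/def2-SVP in the gas phase.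

To set the three side by side: on the geometries optimised at B3LYP-D3(BJ)/def2-SVP, the saddle point's and those of the minima on both sides, the barrier in electronic energy above the minimum at the reactant end of the path in the gas phase comes to 15.1 kcal/mol at B3LYP/def2-SVP, 17.5 kcal/mol at ωB97M-V/def2-TZVP and 15.1 kcal/mol at B3LYP-D3(BJ)/def2-SVP.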